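`N#CC[C:4]1=[C:2](C(F)(F)F)[CH2:9][O:7][C:3](=O)[CH2:6]1>>N#CC[C:4]([C:2](C(F)(F)F)=[CH2:9])=[CH2:6].O=[C:3]=[O:7]`

`CCC[C:4]1=[C:2](C(F)(F)F)[CH2:9][O:7][C:3](=O)[CH2:6]1>>CCC[C:4]([C:2](C(F)(F)F)=[CH2:9])=[CH2:6].O=[C:3]=[O:7]`

As drawn, from left to right, either reaction is a retro-hetero-Diels-Alder loss of carbon dioxide from a 3,6-dihydro-2-pyranone to a diene.

The cyanomethyl member has a cyanomethyl group on C4 where the propyl member has a propyl chain, and nothing else in the two drawings differs. In the cyanomethyl member, one methylene links the cyano group to the ring. The rest of the account goes for both reactions.

Each reactant is a six-membered cyclic ester. Walking round the ring, C4 is double-bonded to C2, C2 carries a trifluoromethyl group and is joined to the methylene C9, C9 is joined to the ring oxygen O7, O7 to the carbonyl carbon C3, C3 to the methylene C6, and C6 back to C4.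

Two bonds break: C6-C3 and C9-O7. C4-C2 drops to a single bond. C6-C4 rises to a double bond, C2-C9 rises to a double bond, and O7-C3 rises to a double bond.

The changed group stands on a ring atom at which neither breaking bond ends. C4 is next to C6, one end of the breaking C6-C3 bond.

The products are carbon dioxide, made of C3, its carbonyl oxygen and O7, and a diene with methylene ends at C6 and C9, the trifluoromethyl group on C2 and the cyanomethyl or propyl group on C4.

A barrier means, for both members, the height above the reactant at its lowest located minimum; the energies at both levels rest on the geometries optimised at B3LYP-D3(BJ)/def2-SVP; all barriers here are electronic energies in the gas phase; at 1.0 kcal/mol or less a gap counts as too close to call.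

For the cyanomethyl member the barrier at B3LYP/def2-SVP is 41.3 kcal/mol, for the propyl member it is 39.5 kcal/mol; the gap is 1.8 kcal/mol, and the lower barrier is the propyl member's.

At B3LYP-D3(BJ)/def2-SVP one finds a barrier of 40.3 kcal/mol for the cyanomethyl member and of 39.6 kcal/mol for the propyl member; the gap, 0.7 kcal/mol, is too close to call.

Between B3LYP/def2-SVP and B3LYP-D3(BJ)/def2-SVP the two barriers move by -1.0 kcal/mol (the cyanomethyl member) and +0.1 kcal/mol (the propyl member); the gap, the propyl member's barrier less the cyanomethyl member's, goes from -1.8 kcal/mol to -0.7 kcal/mol: a move of 1.1 kcal/mol.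

With 387 pairs of 306 reactions of this class counted, the same change of level moves a barrier by 0.9 kcal/mol in the median and a pair's gap by 0.4 kcal/mol, sizes without sign; eight of ten gaps move by 1.0 kcal/mol or less; counted over the 253 pairs whose gap is called at B3LYP/def2-SVP: the same order at B3LYP-D3(BJ)/def2-SVP in 236, the other order in none, too close to call in 17; this pair is among those counted.

For a further pair of this class, take the gap at B3LYP/def2-SVP as the estimate of the gap at B3LYP-D3(BJ)/def2-SVP, usually to within 1.0 kcal/mol; against a gap's 0.4 kcal/mol, a barrier's own median move is 0.9 kcal/mol: twice as much or more; these numbers are on the change of level alone, not on how true either level is.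

This pair's gap moves by 1.1 kcal/mol, beyond the 1.0 kcal/mol that eight of ten keep; and the order that is called at B3LYP/def2-SVP cannot be called at B3LYP-D3(BJ)/def2-SVP.

How often such an estimate holds was counted on some computed cases of the class; for further cases it may hold less often.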